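The reactant is a five-membered ring of one oxygen and four carbons; one ring carbon next to the oxygen bears an amino group and the nitrogen of a methylene imine group. The product is an open chain with a primary amide at one end and the imine at the other: `C=[N:9][C:1]1(N)CC[CH2:3][O:8]1>>C=[N:9][CH2:3]CC[C:1](N)=[O:8]`. As drawn, C3-N9 forms, while C3-O8 and C1-N9 break.

The IAO charges on the labelled atoms, at B3LYP-D3(BJ)/def2-SVP, in e, each at the reactant end of the path, at the transition state and at the product end: C3 -0.03, -0.06, -0.13; O8 -0.40, -0.59, -0.49; C1 0.40, 0.43, 0.43; N9 -0.28, -0.19, -0.25. O8 is the ring oxygen, bonded in the drawing to the methylene carbon C3 and to the carbon C1 that holds both nitrogens, and on the way to the transition state O8 has become more negative by 0.19 e: the largest such shift among the labelled atoms.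

The Wiberg bond orders (IAO basis, at B3LYP-D3(BJ)/def2-SVP) of the bonds that change, again at the reactant end of the path, the transition state and the product end: C3-N9 0.00, 0.39, 1.02; C3-O8 0.95, 0.37, 0.00; C1-N9 0.93, 0.80, 0.00; C1-O8 0.94, 1.12, 1.71. The imine nitrogen N9 passes from C1 to C3, and with O8 these atoms make up the ring of four atoms at the transition state. Among its bonds, at the transition state C3-O8, which breaks, has gone through 62% of its change in bond order, the most among the bonds that form or break, and C1-N9, which breaks, through 14%, the least. Over the bonds that form or break (C3-N9, C3-O8 and C1-N9), and not over those that only change their order, the synchronicity at the transition state comes to 0.68; at 1 all of them would have gone through the same share of their change in bond order. In the product O8 is the carbonyl oxygen of the amide, bonded to C1 alone. Reactant end of the path, transition state, product end: in that order, the sum of the Wiberg orders of the changing bonds that end at one atom: O8 (C3-O8 and C1-O8): 1.89, 1.49, 1.71, the transition state's the lowest of the three. For this migration of N9 across the ring oxygen the calculation gives a barrier of 74.8 kcal/mol in electronic energy above the minimum at the reactant end of the path at ωB97M-V/def2-TZVP//B3LYP-D3(BJ)/def2-SVP in the gas phase.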